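The step as drawn is `C[Si](C)(C)C/C=[C:7]1\[CH2:9][C:8](=O)[O:1]1>>C[Si](C)(C)CC=[C:7]=[CH2:9].O=[C:8]=[O:1]`. The step drawn here, read from left to right, is a loss of carbon dioxide from a 4-alkylidene beta-lactone to an allene.

The lactone is a four-membered ring of C7, C9, C8 and O1. C7 is the ring carbon with the double bond leading out of the ring; at the other end of that double bond stands an alkene carbon with one hydrogen and a trimethylsilylmethyl group, whose methylene joins that carbon to silicon. C9 is a ring methylene with two hydrogens, bonded to C7 and C8. C8 is the carbonyl carbon, bearing its carbonyl oxygen outside the ring, and O1 is the ring oxygen between C8 and C7. The C9-C8 bond breaks and the O1-C7 bond breaks, which opens the ring into two molecules. C9-C7 rises to a double bond, and C9 becomes the methylene end of the allene, with C7 as its central carbon. C8-O1 rises to a double bond, and C8 then has double bonds to both oxygens: that is the carbon dioxide.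

As its zero a barrier has the reactant at its lowest located minimum; no structure was relaxed in a solvent model: each such model acts on the gas-phase geometries as they are; the barriers told here are electronic energies, all at B3LYP-D3(BJ)/def2-SVP. For this step the calculation gives a barrier of 46.5 kcal/mol in the gas phase and of 43.1 kcal/mol in a conductor-like polarizable continuum model of acetonitrile, a shift of -3.4 kcal/mol with the change of medium. Among the steps counted for the class, 60 in all, eight of ten shifts lie from -3.6 kcal/mol to -0.5 kcal/mol, around a median of -2.1 kcal/mol; this step belongs to those counted and lies within that span. With a further step of the class in view, to get the barrier in the conductor-like model of acetonitrile, take 2.1 kcal/mol off the one in the gas phase, plus or minus 1.6 kcal/mol, the span's greatest distance from the median; the margin tells how well the one medium's barrier can stand in for the other's, nothing on the continuum model's accuracy; at 1.6 kcal/mol the margin is over half of the median's 2.1 kcal/mol: the rule says which way the barrier shifts rather than how far. Taking this step as the case, 46.5 kcal/mol less 2.1 kcal/mol is 44.4 kcal/mol; the calculation in the conductor-like model of acetonitrile gives 43.1 kcal/mol, a distance of 1.3 kcal/mol, inside the margin; without the 2.1 kcal/mol of the rule the gap is 3.4 kcal/mol.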